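`C/[N:3]=[C:4](\CC#N)[O:8][c:5]1ccccc1`

The bond to be made is C5-N3 and the bond to be broken is C5-O8. In `C/[N:3]=[C:4](\CC#N)[O:8][c:5]1ccccc1`, C5 is the ring carbon of the phenyl group, held by O8, while N3 carries a methyl group and is doubly bonded to C4. In the same step O8-C4 rises to a double bond and C4-N3 drops to a single bond. The methylene group with its cyano group stays on C4 throughout, and the product is `C[N:3]([C:4](CC#N)=[O:8])[c:5]1ccccc1`.

The step drawn here, read from left to right, is a Chapman rearrangement.

How high is the saddle point of this shift, and what energy separates the two sides? The saddle point and the minima on both sides were optimised at B3LYP-D3(BJ)/def2-SVP, and every other level below is a single point on those structures. The level is B3LYP-D3(BJ)/def2-SVP in the gas phase and the energies are given in electronic energy, unless something else is named; a barrier is counted from the reactant at its lowest located minimum. For the saddle point the calculation gives a barrier in electronic energy above the reactant at its lowest located minimum at B3LYP-D3(BJ)/def2-SVP in the gas phase that comes to 42.5 kcal/mol. The two sides are separated by a reaction energy in electronic energy between the separate, relaxed molecules of the two sides at B3LYP-D3(BJ)/def2-SVP in the gas phase that comes to -23.1 kcal/mol.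

What are these two numbers once the dispersion term is left out and the basis set is kept? The barrier is then a barrier in electronic energy above the reactant at its lowest located minimum at B3LYP/def2-SVP//B3LYP-D3(BJ)/def2-SVP in the gas phase that comes to 42.7 kcal/mol. For the whole step there is a reaction energy in electronic energy between the separate, relaxed molecules of the two sides at B3LYP/def2-SVP//B3LYP-D3(BJ)/def2-SVP in the gas phase that comes to -20.3 kcal/mol. At B3LYP-D3(BJ)/def2-SVP, in electronic energy, the D3(BJ) dispersion term moves the barrier, counted from the reactant at its lowest located minimum, by 0.3 kcal/mol, which counts as about the same.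

Does a change of basis set, still with no dispersion term, move the barrier by much? Here the saddle point has a barrier in electronic energy above the reactant at its lowest located minimum at B3LYP/6-31G(d)//B3LYP-D3(BJ)/def2-SVP in the gas phase that comes to 43.0 kcal/mol. The two sides now stand apart by a reaction energy in electronic energy between the separate, relaxed molecules of the two sides at B3LYP/6-31G(d)//B3LYP-D3(BJ)/def2-SVP in the gas phase that comes to -19.1 kcal/mol. In electronic energy in the gas phase, the change from B3LYP-D3(BJ)/def2-SVP to B3LYP/6-31G(d)//B3LYP-D3(BJ)/def2-SVP moves the barrier, counted from the reactant at its lowest located minimum, by 0.5 kcal/mol, which counts as about the same.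

What happens with another functional, on the basis set of the optimisation? On those geometries there is a barrier in electronic energy above the reactant at its lowest located minimum at PBE0-D3(BJ)/def2-SVP//B3LYP-D3(BJ)/def2-SVP in the gas phase that comes to 41.7 kcal/mol. For the step as a whole there is a reaction energy in electronic energy between the separate, relaxed molecules of the two sides at PBE0-D3(BJ)/def2-SVP//B3LYP-D3(BJ)/def2-SVP in the gas phase that comes to -24.2 kcal/mol. In electronic energy in the gas phase, the change from B3LYP-D3(BJ)/def2-SVP to PBE0-D3(BJ)/def2-SVP//B3LYP-D3(BJ)/def2-SVP moves the barrier, counted from the reactant at its lowest located minimum, by 0.7 kcal/mol, which counts as about the same.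

And if that functional is kept while the basis set changes to the one in PBE0-D3(BJ)/def2-TZVP? The saddle point then comes out with a barrier in electronic energy above the reactant at its lowest located minimum at PBE0-D3(BJ)/def2-TZVP//B3LYP-D3(BJ)/def2-SVP in the gas phase that comes to 41.6 kcal/mol. Between the two sides stands a reaction energy in electronic energy between the separate, relaxed molecules of the two sides at PBE0-D3(BJ)/def2-TZVP//B3LYP-D3(BJ)/def2-SVP in the gas phase that comes to -22.3 kcal/mol. In electronic energy in the gas phase, the change from B3LYP-D3(BJ)/def2-SVP to PBE0-D3(BJ)/def2-TZVP//B3LYP-D3(BJ)/def2-SVP moves the barrier, counted from the reactant at its lowest located minimum, by 0.9 kcal/mol, which counts as about the same.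

One level remains, and it changes functional and basis set at once: what does ωB97X-D/6-311+G(d,p) say of this saddle point? On the same geometries there is a barrier in electronic energy above the reactant at its lowest located minimum at ωB97X-D/6-311+G(d,p)//B3LYP-D3(BJ)/def2-SVP in the gas phase that comes to 43.7 kcal/mol. The two sides are separated by a reaction energy in electronic energy between the separate, relaxed molecules of the two sides at ωB97X-D/6-311+G(d,p)//B3LYP-D3(BJ)/def2-SVP in the gas phase that comes to -24.0 kcal/mol. In electronic energy in the gas phase, the change from B3LYP-D3(BJ)/def2-SVP to ωB97X-D/6-311+G(d,p)//B3LYP-D3(BJ)/def2-SVP raises the barrier, counted from the reactant at its lowest located minimum, by 1.3 kcal/mol.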